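What happens, bond by bond, in each of the two reactions drawn below, and what does the calculation find on the way from each starting molecule to its saddle point?

The first reaction is `[H]/N=C(\N)[C:13]1=[C:2](N)[NH:3][CH2:10]1>>[H]/N=C(\N)[C:13](/[C:2](N)=[N:3]/[H])=[CH2:10]`, and the second reaction is `O1[CH-:5][NH+:1]=[N:6][CH2:4]1>>O1[CH2:5][NH:1][N:6]=[CH:4]1`.

The first reaction starts from one molecule, `[H]/N=C(\N)[C:13]1=[C:2](N)[NH:3][CH2:10]1`. It is a four-membered ring with one nitrogen and three carbons in it. The ring atoms are C13, C2, N3 and C10. C13 and C2 are joined by a double bond inside the ring. C13 carries an amidine group outside the ring, that is, a carbon with a doubly bonded imine nitrogen and an amino group. C2 carries an amino group of its own and is bonded to the ring nitrogen N3, which bears one hydrogen. C10 is a methylene group that links N3 back to C13. Counted off the drawing, the molecule has eight bonds to hydrogen: one on the imine nitrogen, two on each of the two amino groups, one on N3 and two on C10. No formal charge is drawn anywhere.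

One bond is cut and three change their order. C10-N3 breaks, and the ring opens. C13-C10 rises to a double bond. C2-C13 drops to a single bond. C2-N3 rises to a double bond. No bond forms, and every hydrogen stays on the atom that held it at the start. At the saddle point the reacting atoms form a ring of four atoms. The product, `[H]/N=C(\N)[C:13](/[C:2](N)=[N:3]/[H])=[CH2:10]`, is an open chain. C10 is now a terminal methylene carbon doubly bonded to C13. N3 is now an imine nitrogen, and C2 with its amino group and N3 makes up a second amidine group. C13 holds two amidine groups and the new methylene end.

All barriers here stand at ωB97M-V/def2-TZVP on geometries from B3LYP-D3(BJ)/def2-SVP in the gas phase; each barrier is counted from the minimum at the reactant end of the path. Temperature 298.15 K; zero-point and thermal terms from a frequency calculation at B3LYP-D3(BJ)/def2-SVP. The barrier of the first reaction, kind by kind, in kcal/mol: 28.7 (electronic energy), 27.1 (with zero-point energy), 27.0 (enthalpy), 27.3 (free energy, harmonic, 1 atm), 27.3 (free energy, low modes after Grimme, 1 M).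

The second reaction also starts from one molecule, `O1[CH-:5][NH+:1]=[N:6][CH2:4]1`. It is a five-membered ring made of one oxygen, two carbons and two nitrogens. Going round from the oxygen, the ring atoms are C5, N1, N6 and C4, and C4 closes back to the oxygen. C5 bears one hydrogen and a formal negative charge. N1 next to it bears one hydrogen and a formal positive charge, and it is drawn with a double bond to N6. C4 is a methylene group between N6 and the oxygen, and H4 is one of its two hydrogens. The ring has no substituent other than hydrogen, and the drawing shows four bonds to hydrogen: one on C5, one on N1 and two on C4.

H4 moves from one ring carbon to the other. C4-H4 breaks. C5-H4 forms. C4-N6 rises to a double bond. The bond between the two nitrogens, drawn double at the start, is drawn single at the end. In the product, `O1[CH2:5][NH:1][N:6]=[CH:4]1`, the ring is still there with the same five atoms. C5 has become a methylene group, C4 keeps one hydrogen and is doubly bonded to N6, and both formal charges are gone.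

For the second reaction, in kcal/mol: 31.7 in electronic energy, 29.5 with zero-point energy, 29.0 as an enthalpy, 29.9 as a free energy (harmonic, 1 atm), 29.9 as a free energy (low modes after Grimme, 1 M). From 1 atm to 1 M neither free-energy barrier moves: in each reaction one species becomes one saddle point. Apart from the standard state, the last step moves the first reaction's barrier by 0.0 and the second's by 0.0 kcal/mol: the low modes' treatment after Grimme.

Each reaction begins with a single ring that contains nitrogen, each ends with a single molecule made of the same atoms, and each leaves a new carbon-nitrogen double bond. They part in much else. The four-membered ring opens, while the five-membered ring stays closed. The ring that opens carries an amidine group and an amino group and has no oxygen; the ring that stays closed carries hydrogen alone and has an oxygen in it. Formal charges are drawn on the starting ring of the second reaction and vanish in its product, and none is drawn on either side of the first reaction.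

As to what moves, one or more of the bonds that form or break in the second reaction end at a hydrogen atom, in the first reaction none does; both start from one molecule and end as one. Setting the ring opening beside the hydrogen shift, the calculation finds that the first reaction's barrier less the second's is -3.0 kcal/mol in electronic energy and -2.6 kcal/mol in free energy (low modes after Grimme, 1 M): the gap moves by no more than 1.0 kcal/mol. In the calculation, adding zero-point energy moves the second reaction's barrier by -2.2 and the first reaction's by -1.6 kcal/mol: the second reaction's step is the lower by 0.6 kcal/mol. Where the hydrogens are concerned, above 2,500 cm-1 the first reaction has eight modes in the reactant and eight at the saddle point, the second four and three; in both the first count equals the number of bonds to hydrogen atoms. C4-H4 is the one bond to hydrogen that breaks in the second reaction. On the computed side, the modes above 2,500 cm-1 move the first reaction's barrier by -0.1 and the second's by -3.9 kcal/mol: the second reaction's part is the lower by 3.8 kcal/mol; all other modes together move the first's by -1.5 and the second's by +1.7 kcal/mol. For a ring opening set beside a hydrogen shift, as in 79 of 100 pairs of this kind, the reaction with a hydrogen among the atoms whose bonds form or break has the lower zero-point step. The modes above 2,500 cm-1 are the stretches of the bonds to hydrogen; in the second reaction the one such bond that breaks has no stretch of that kind at the saddle point: it has become the motion over the barrier, which carries no zero-point energy: so the second reaction's barrier with zero-point energy falls. The opening of the nitrogen ring has relatives in the calculations: among the 2,894 reactions from one molecule with no hydrogen among the atoms whose bonds form or break, whose changing bonds close a ring of four, the zero-point step has a median of -1.9 and its first and last tenth at -3.3 and -0.8 kcal/mol: the first reaction's, -1.6 kcal/mol, lies between these two tenths. For the hydrogen shift from carbon to carbon, -2.2 kcal/mol is the second reaction's zero-point step; the 830 reactions from one molecule, where a hydrogen goes from carbon to carbon, have a median of -3.7, with the first tenth at -5.2 and the last at -2.7 kcal/mol: it lies above the last.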